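`C/[N:2]=[N+:3](\C)[N-:5]C(=O)C(F)(F)F.c1cncc([C:7]#[CH:4])c1>>C[N:2]1[N:3](C)[N:5](C(=O)C(F)(F)F)[C:7](c2cccnc2)=[CH:4]1`

`C/[N:2]=[N+:3](\C)[N-:5]C(=O)C(F)(F)F.CC(C)[C:7]#[CH:4]>>CC(C)[C:7]1=[CH:4][N:2](C)[N:3](C)[N:5]1C(=O)C(F)(F)F`

Taken from left to right as drawn, the one reaction is a 1,3-dipolar cycloaddition of an azimine to an alkyne and so is the other.

Same in both: the left-hand side holds one azimine, the chain N2, N3, N5, with a methyl group on N2, a methyl group on N3 and a trifluoroacetyl group on N5. N3 carries the formal positive charge and N5 the formal negative one. Next to it on the left stands a terminal alkyne, with the triple bond C4-C7 and the hydrogen on C4. The right-hand side of each member is a single molecule with a ring of five atoms: N2, N3, N5, C7, C4.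

Two bonds are new on the right, N2-C4 and N5-C7, and they close that ring. N2-N3 drops to a single bond. C4-C7 is drawn triple on the left and double on the right. The formal charges on N3 and N5 are gone on the right, and no link between two atoms is lost.

The one changed group stands directly on C7, an atom whose bonds change, on both sides of each reaction. In the 3-pyridyl member it is a pyridine ring joined through a ring carbon, with the ring nitrogen three bonds from C7. In the isopropyl member it is joined through the carbon that bears its two methyl groups.

The structures of reactants and products were optimised once, in the gas phase, and both media use them; the four reaction energies are electronic energies, computed at B3LYP-D3(BJ)/def2-SVP; right-hand side less left-hand side, taken between the separate, relaxed molecules of the two sides: that is either member's reaction energy; reaction energies are ranked with their signs, the more negative being the lower, and not ranked at 1.0 kcal/mol or less apart.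

In the gas phase the 3-pyridyl member shows a reaction energy of -64.3 kcal/mol, the isopropyl member one of -66.4 kcal/mol; the difference comes to 2.1 kcal/mol, and the lower value belongs to the isopropyl member.

The 3-pyridyl member has a reaction energy of -59.7 kcal/mol in a conductor-like polarizable continuum model of toluene, the isopropyl member one of -61.2 kcal/mol, so that the isopropyl member lies 1.5 kcal/mol lower.

Subtracting the 3-pyridyl member's reaction energy from the isopropyl member's gives the energy of a formal exchange: the isopropyl member's reaction forwards, the 3-pyridyl member's backwards.

The 3-pyridyl member's reaction energy shifts by +4.6 kcal/mol between the gas phase and the conductor-like model of toluene; the isopropyl member's shifts by +5.2 kcal/mol: the difference goes from -2.1 kcal/mol to -1.5 kcal/mol, a change of 0.6 kcal/mol.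

Within the class (570 counted pairs from 377 reactions), signs aside, the median is 3.7 kcal/mol for a reaction energy's shift and 0.8 kcal/mol for a difference's change, and 1.7 kcal/mol bounds the change in eight pairs out of ten; a lower member is named in the gas phase in 447 pairs; in the conductor-like model of toluene that member stays lower in 423, gives way in none, and the call is too close in 24; this pair is part of that count.

If a further pair from the class is to be judged, the difference in the gas phase serves as the estimate in the conductor-like model of toluene, to within 1.7 kcal/mol eight times out of ten; in 423 of the 447 ranked pairs the lower member stays the same; for a single reaction energy the median shift is 3.7 kcal/mol, two times the difference's 0.8 kcal/mol or more; the counts compare one setting with the other and give no verdict on the continuum model.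

This pair: a change of 0.6 kcal/mol in the difference, within the 1.7 kcal/mol that covers eight pairs in ten; the ranking is the same both times: the isopropyl member lies lower in the gas phase and in the conductor-like model of toluene.

How often such an estimate holds was counted on some computed cases of the class; for further cases it may hold less often.

The gas-phase reaction energies are better taken from ωB97M-V/def2-TZVP, which on the same geometries gives -61.2 kcal/mol for the 3-pyridyl member and -63.3 kcal/mol for the isopropyl member.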